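`C[C:5](=O)[O:4]/[CH:3]=[CH:8]\[C:9](c1ccccn1)=[O:6]`

Let us start with the one change on the board: the group on C9 is 2-pyridyl in `C[C:5](=O)[O:4]/[CH:3]=[CH:8]\[C:9](=[O:6])c1ccccn1` and 3-methoxyphenyl in `COc1cccc([C:9](=[O:6])/[CH:8]=[CH:3]\[O:4][C:5](C)=O)c1`, and everything else is drawn alike. Where does that group sit relative to the reacting atoms? In both molecules C5, the carbonyl carbon of the acetyl group, moves from O4 to O6, the carbonyl oxygen on C9: O6-C5 forms and O4-C5 breaks. In the same step C3-O4 and C9-C8 each rise to a double bond, while C8-C3 and O6-C9 each drop to a single bond. C9 keeps its three neighbours, so the varied group sits on an atom that gains and loses no bond as drawn, directly beside O6, which gains one. O4 lies at the other end of the reacting chain.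

What does swapping the group do to the barrier? And does anything at the transition state differ between the two members? For the energies, energies are given in electronic energy at ωB97M-V/def2-TZVP//B3LYP-D3(BJ)/def2-SVP in the gas phase, unless something else is named, and a barrier is counted from the reactant at its lowest located minimum. In the calculation, from the 2-pyridyl member to the 3-methoxyphenyl member the barrier in electronic energy above the reactant at its lowest located minimum at ωB97M-V/def2-TZVP//B3LYP-D3(BJ)/def2-SVP in the gas phase goes down by 1.3 kcal/mol, from 17.4 kcal/mol to 16.1 kcal/mol.

Now we look at the two transition states, one at a time. We ask about O6-C5, beside the varied group, and then about O4-C5 at the other end of the chain. Here O6-C5 at the transition state of the 2-pyridyl member, 1.76 Å, and O4-C5, 1.77 Å, are about the same. Over on the other ring, O6-C5 at the transition state of the 3-methoxyphenyl member, 1.75 Å, and O4-C5, 1.76 Å, are about the same.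

How far have the bonds changed in each member? A word on the measure we use: the bond orders are of Wiberg's kind, in the IAO basis, at B3LYP-D3(BJ)/def2-SVP. Setting the pair side by side, the two members are about the same in the O6-C5 distance, the O4-C5 distance, the mean share of their change in bond order that the two forming and breaking bonds have made and the synchronicity, all at the transition state. And where does the saddle point lie on the path? Here the transition state is central in both members.

Where does the step end, with O4 now the aldehyde oxygen on C3? The reaction energy in electronic energy between the separate, relaxed molecules of the two sides at ωB97M-V/def2-TZVP//B3LYP-D3(BJ)/def2-SVP in the gas phase for the 2-pyridyl member, 3.1 kcal/mol, and that for the 3-methoxyphenyl member, 2.6 kcal/mol, are about the same.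

We go back to the barrier for a closing look: the barrier in electronic energy above the reactant at its lowest located minimum at B3LYP-D3(BJ)/def2-SVP in the gas phase for the 2-pyridyl member, 14.4 kcal/mol, is higher than that for the 3-methoxyphenyl member, 13.2 kcal/mol.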